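Take the step as drawn, `C1OC[CH:8]1[OH:4]>>[H][H].C1OC[C:8]1=[O:4]`, and begin with what sits at the reacting atoms: C8 carries a hydroxyl group, O4 with its hydrogen H4, and one hydrogen of its own, H8. What changes in this step is this: a hydrogen-hydrogen bond forms, a carbon-hydrogen bond breaks, a hydrogen-oxygen bond breaks and a carbon-oxygen single bond becomes a double bond; the class of this step holds steps that start from one molecule, taken from two public data sets and computed anew, that share one pattern of such changes with it. The class takes in which changing bonds share an atom and leaves out all else in a structure; in size the members go up to 9 non-hydrogen atoms. What is this molecule? You have a secondary alcohol built on a four-membered ring of three carbons and one oxygen. C8 is one of those ring carbons, and each of its two ring neighbours is a methylene group bonded to the ring oxygen. Look at where the two hydrogens stand: H8 on C8, H4 on O4, one on each end of the same carbon-oxygen bond. Which bonds change? C8-H8 breaks and O4-H4 breaks, and H4-H8 forms as a new bond between those two hydrogens, while O4-C8 rises to a double bond. How are the reacting atoms arranged at the saddle point? C8, O4, H4 and H8 form a ring of four atoms there. And what comes out? Two molecules, both drawn neutral: molecular hydrogen, and a ring ketone in which C8 bears a carbonyl oxygen, O4, and no hydrogen. Electronic energies in the gas phase, barriers from the minimum at the reactant end of the path; both levels on geometries from B3LYP-D3(BJ)/def2-SVP. 87.5 kcal/mol at B3LYP/def2-SVP, 87.0 kcal/mol at B3LYP-D3(BJ)/def2-SVP: this step's barrier moves by -0.5 kcal/mol between the two. For that change the class's median is -0.5 kcal/mol over 106 steps computed alike; eight of ten lie between -1.0 kcal/mol and -0.3 kcal/mol; this step lies inside that span. In the median the class hardly moves, by -0.5 kcal/mol: what matters is the allowance; what carries over to a next step computed alike is the barrier at B3LYP/def2-SVP plus the class's median, with an allowance of 0.5 kcal/mol, as an estimate of the barrier at B3LYP-D3(BJ)/def2-SVP: the sum lay that near in eight of ten or more of the steps counted. With nothing added this step's barriers at B3LYP/def2-SVP and at B3LYP-D3(BJ)/def2-SVP lie 0.5 kcal/mol apart; adding the median gives 87.0 kcal/mol and leaves 0.0 kcal/mol: within the allowance. The 106 steps counted include this step.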